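Partner A is `CC(C)[N:8]=[N+:4]=[N-:3]`, which bears N3, N4 and N8, and partner B is `[CH2:2]=[CH:7]C(N)=O`, which bears C2 and C7. In partner A the isopropyl group sits on N8, N4 is the central nitrogen, and N3 is the free terminal nitrogen. In partner B the amide group sits on C7, and C2 is the methylene end.

Which bonds must change? The product `CC(C)[N:8]1[CH2:2][C@@H:7](C(N)=O)[N:3]=[N:4]1` holds a ring of five atoms. N8-C2 forms and N3-C7 forms in the same step. The bond C2-C7 drops to a single bond, and so does N4-N8.

What would one expect of the saddle point from the structures alone? The forecaster reasoned that the s-cis arrangement would bring the amide group close to the incoming N3. It reasoned that the amide could also steady some negative charge at C7. The forecaster concluded that bond making would concentrate at the methylene end, so that N8-C2 should be the shorter and further developed contact. N3-C7 was expected to be the longer of the two.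

How long are the two contacts in the optimised structure? There the reacting atoms form a ring of five atoms, and N8-C2 at the transition state, 2.03 Å, is shorter than N3-C7, 2.26 Å. For the contact at the methylene end, the blind forecast of 2.15 Å for N8-C2 at the transition state was 0.12 Å too long, which counts as a hit. The forecast of 2.35 Å for N3-C7 was 0.09 Å too long, which counts as a hit.

How far has each bond come? For what follows, the charges are IAO charges and the bond orders are of Wiberg's kind, in the IAO basis, at B3LYP-D3(BJ)/def2-SVP. By that measure N8-C2 has made 41% of its change in bond order at the transition state, and N3-C7 has made 31% of its change in bond order. The motion across the saddle point is a single imaginary frequency of 404i cm-1, in which N8-C2 makes up 50% of the stretching of the two forming bonds in the imaginary mode. On the ranking of the two bonds, the blind forecast that N8-C2 would be further along than N3-C7 at the transition state has the numbers leaning in its favour: they put N8-C2 ahead, though not by enough on every measure for a firm call.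

Where between the two ends does the saddle point lie? Seen along the whole path, this is an early transition state, and the path runs in one stage.

How high should the climb be? The forecaster thought that the dipole would be a poor one and that the alkene would be only mildly helped by its amide group. It expected the dispersion correction and the conjugating amide to take something off the barrier.

Now an energy is needed, and from here on energies are given in electronic energy at B3LYP-D3(BJ)/def2-TZVP//B3LYP-D3(BJ)/def2-SVP in the gas phase, unless something else is named, and a barrier is counted from the complex of the two partners. The calculation finds a barrier of 17.2 kcal/mol in electronic energy above the complex of the two partners at B3LYP-D3(BJ)/def2-TZVP//B3LYP-D3(BJ)/def2-SVP in the gas phase. Concerning this height, the blind forecast of 18.0 kcal/mol for the barrier in electronic energy above the complex of the two partners at B3LYP-D3(BJ)/def2-TZVP//B3LYP-D3(BJ)/def2-SVP in the gas phase was 0.8 kcal/mol too high, which counts as a hit.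

Where does the step end? The ring closure comes out with a -17.8 kcal/mol reaction energy in electronic energy between the minima at the two ends of the path at B3LYP-D3(BJ)/def2-TZVP//B3LYP-D3(BJ)/def2-SVP in the gas phase. For steps of this kind the more reliable ωB97M-V/def2-TZVP puts the reaction energy about 11 kcal/mol lower than B3LYP-D3(BJ)/def2-TZVP does, which would make it about -29 kcal/mol for this step.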